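A: Start from `CC(C)[C@@H:7]([CH:3]=[CH2:4])[O:9][C:2]#[N:6]`. C7 carries an isopropyl group, the vinyl group C3, C4, and the oxygen O9. O9 in turn holds the cyano carbon C2, which is triply bonded to N6.

B: And the product `CC(C)/[CH:7]=[CH:3]\[CH2:4][N:6]=[C:2]=[O:9]` has N6 on C4, with C2 doubly bonded on both sides. Which bonds must change?

A: N6-C4 forms and O9-C7 breaks. C7-C3 rises to a double bond, C3-C4 drops to a single bond. C2-O9 rises to a double bond, and N6-C2 is a triple bond in the reactant and a double bond in the product.

B: Six atoms are involved, then. How are they arranged at the saddle point?

A: There the reacting atoms form a ring of six atoms: C7, C3, C4, N6, C2, O9. The saddle point and the minima on both sides were optimised at B3LYP-D3(BJ)/def2-SVP; each of the other levels is a single point on those structures.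

B: Then two things are open. How high is the barrier at the geometry's own level, and what do the other two levels make of it? State the convention before any number.

A: Here energies are given in electronic energy at B3LYP-D3(BJ)/def2-SVP in the gas phase, unless something else is named, and a barrier is counted from the reactant at its lowest located minimum.

B: Good. Now the barriers, one level after another.

A: For this shift of the cyanate group, keeping the structures of the saddle point and of the minima on both sides as B3LYP-D3(BJ)/def2-SVP gave them, the barrier in electronic energy above the reactant at its lowest located minimum in the gas phase is 15.1 kcal/mol at B3LYP-D3(BJ)/def2-SVP, 16.6 kcal/mol at PBE0-D3(BJ)/def2-TZVP and 19.7 kcal/mol at ωB97X-D/def2-TZVP.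

B: And what is the reaction energy at the geometry's own level?

A: The calculation finds a reaction energy in electronic energy between the separate, relaxed molecules of the two sides at B3LYP-D3(BJ)/def2-SVP in the gas phase that comes to -28.1 kcal/mol.

B: The next level?

A: It yields a reaction energy in electronic energy between the separate, relaxed molecules of the two sides at PBE0-D3(BJ)/def2-TZVP//B3LYP-D3(BJ)/def2-SVP in the gas phase that comes to -27.8 kcal/mol.

B: And the remaining one?

A: That single point has a reaction energy in electronic energy between the separate, relaxed molecules of the two sides at ωB97X-D/def2-TZVP//B3LYP-D3(BJ)/def2-SVP in the gas phase that comes to -26.7 kcal/mol.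

B: Back to the barrier. What is each shift against the geometry's own level, in the same order?

A: As for the one, set against B3LYP-D3(BJ)/def2-SVP, PBE0-D3(BJ)/def2-TZVP//B3LYP-D3(BJ)/def2-SVP raises the barrier, counted from the reactant at its lowest located minimum, by 1.5 kcal/mol, both in electronic energy in the gas phase.

B: And the other?

A: Set against B3LYP-D3(BJ)/def2-SVP, ωB97X-D/def2-TZVP//B3LYP-D3(BJ)/def2-SVP raises the barrier, counted from the reactant at its lowest located minimum, by 4.6 kcal/mol, both in electronic energy in the gas phase.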